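`Br[C:7]([CH:6]=[CH2:8])=[CH2:4].C1CC1[CH:1]=[O:5]>>Br[C:7]1=[CH:6][CH2:8][O:5][C@@H:1](C2CC2)[CH2:4]1`

`C[C:7]([CH:6]=[CH2:8])=[CH2:4].C1CC1[CH:1]=[O:5]>>C[C:7]1=[CH:6][CH2:8][O:5][C@H:1](C2CC2)[CH2:4]1`

The pair shown is made of two reactions of a single class: from left to right as drawn, a hetero-Diels-Alder reaction of a diene with a heterodienophile each time.

One group separates the two reactions: the bromo member carries a bromine atom on C7, where the methyl member carries a methyl group. Two molecules stand on the left-hand side of each reaction. One is a diene, a chain of the four carbons C4, C7, C6 and C8 with double bonds at C4-C7 and C6-C8. The other is an aldehyde, its carbon C1 double-bonded to O5 and bearing a cyclopropyl group. One molecule stands on the right-hand side, a six-membered ring of C4, C7, C6, C8, O5 and C1. The ring has two bonds that the left-hand side lacks: C4-C1 and C8-O5 form. The double bonds at C4-C7, C6-C8 and C1-O5 are gone, and each drops to a single bond. C7-C6 rises to a double bond. On the left-hand side, the changed group sits on an inner carbon of the diene. On the right-hand side, it sits on a ring carbon, C7, next to C4, which bears the new bond to C1. C8-O5 lies further off, with C6 between C7 and C8.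

The four reaction energies are electronic energies, computed for the gas phase; lower means further towards the negative; at 1.0 kcal/mol or less apart, two reaction energies are too close to call; a reaction energy is, for both members, the difference between the separate, relaxed molecules of the two sides, left-hand side subtracted from right-hand side; the structures of reactants and products were optimised once, at B3LYP-D3(BJ)/def2-SVP, and both levels use them. The bromo member's reaction energy at B3LYP-D3(BJ)/def2-SVP amounts to -25.5 kcal/mol, the methyl member's to -24.7 kcal/mol, 0.8 kcal/mol from each other: no lower member is named. For the reaction energy at B3LYP-D3(BJ)/def2-TZVP the calculation returns -18.3 kcal/mol for the bromo member and -17.2 kcal/mol for the methyl member: a difference of 1.1 kcal/mol, and the bromo member lies lower. The difference, the methyl member's reaction energy less the bromo member's, is what a formal exchange would cost or give: the methyl member's reaction forwards together with the bromo member's backwards. On going from B3LYP-D3(BJ)/def2-SVP to B3LYP-D3(BJ)/def2-TZVP the reaction energy of the bromo member shifts by +7.2 kcal/mol, the one of the methyl member by +7.5 kcal/mol; with its sign, the difference is +0.8 kcal/mol before and +1.1 kcal/mol after the change, 0.3 kcal/mol apart. The count for this class covers 527 pairs built from 530 reactions: by size, reaction energies shift by 6.7 kcal/mol in the median and differences change by 0.4 kcal/mol; eight in ten differences change by no more than 1.0 kcal/mol; a lower member can be named at B3LYP-D3(BJ)/def2-SVP in 381 pairs: at B3LYP-D3(BJ)/def2-TZVP the same member is lower in 360, the other in 2, and the call is too close in 19; this pair was itself counted. In the case of one more pair from this class, carry the difference at B3LYP-D3(BJ)/def2-SVP over unchanged; eight times out of ten the difference at B3LYP-D3(BJ)/def2-TZVP lies within 1.0 kcal/mol of that; the lower member stays the lower in 360 of 381 pairs that can be ranked; the 0.4 kcal/mol of a difference compares with 6.7 kcal/mol for a reaction energy on its own: at least double; the counts compare one setting with the other and give no verdict on either level. This pair's own difference changes by 0.3 kcal/mol between the two settings, within the rule's 1.0 kcal/mol; at B3LYP-D3(BJ)/def2-SVP no lower member can be named, while at B3LYP-D3(BJ)/def2-TZVP the bromo member lies lower.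

How often such an estimate holds was counted on some computed cases of the class; for further cases it may hold less often.

B3LYP-D3(BJ)/def2-TZVP puts the reaction energies too high: on the same geometries ωB97M-V/def2-TZVP gives -25.8 kcal/mol for the bromo member and -24.8 kcal/mol for the methyl member.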